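Exam question: through which bond changes does the step `C[C:2](C)(c1cccc(C#N)c1)[C:8](=[O:4])[N-:5][Br:1]>>C[C:2](C)(c1cccc(C#N)c1)[N:5]=[C:8]=[O:4].[Br-:1]` pass, and where does it end?

Three bonds are drawn as changing: C2-N5 forms, C2-C8 breaks and N5-Br1 breaks. The step drawn here, read from left to right, is a Hofmann rearrangement of an N-haloamide anion to an isocyanate and a halide ion. C2 carries two methyl groups and a benzene ring with a cyano group, and it is joined to the carbonyl carbon C8, which holds O4. N5 sits on C8, bears the formal negative charge and holds Br1. In the product, C2 is bonded to N5, C8-N5 rises to a double bond, and Br1 has left as a halide ion. So the carbon group on C2 moves from C8 to the neighbouring N5.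

Three questions arise from the drawing. Does C2 reach N5 while N5-Br1 still holds? How far has each bond come at the saddle point? Which atom takes up the negative charge?

The two breaking bonds begin with C2-C8 at 1.58 Å at the reactant end of the path and N5-Br1 at 1.96 Å. The optimised saddle point has C2-N5 at 2.27 Å and C2-C8 at 1.88 Å and N5-Br1 at 2.49 Å at the transition state, and the new bond ends with C2-N5 at 1.45 Å at the product end of the path. The charges are IAO charges and the bond orders are of Wiberg's kind, in the IAO basis, at B3LYP-D3(BJ)/ma-def2-SVP (with p functions on hydrogen).

Now the progress of each bond. C2-N5 has made 19% of its change in bond order at the transition state. C2-C8 has made 48% of its change in bond order, and N5-Br1 has made 60% of its change in bond order. As for the sequence, along the path C2-N5 lags behind C2-C8, and along the path C2-N5 lags behind N5-Br1. Around C8, the calculation shows C8-N5 with a bond order of 1.81 at the transition state and C8-O4 with a bond order of 1.60.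

For the charge, the calculation pairs Br1 with a charge of -0.10 e at the reactant end of the path with Br1 with a charge of -0.64 e at the transition state. The neighbouring nitrogen pairs N5 with a charge of -0.58 e at the reactant end of the path with N5 with a charge of -0.38 e at the transition state.

What is the overall shape of the path? The path has a single stage, and the transition state is central.

How high is the climb, and where does the step end? Unless something else is named, an energy here is a free energy (low modes after Grimme, 1 M) at ωB97M-V/def2-TZVP on geometries from B3LYP-D3(BJ)/ma-def2-SVP (with p functions on hydrogen) in a conductor-like polarizable continuum model of water and a barrier is counted from the minimum at the reactant end of the path; the geometries were optimised in that medium too. The calculation gives an 18.2 kcal/mol barrier in free energy (low modes after Grimme, 1 M) above the minimum at the reactant end of the path at ωB97M-V/def2-TZVP//B3LYP-D3(BJ)/ma-def2-SVP (with p functions on hydrogen) in a conductor-like polarizable continuum model of water. The step ends with a -45.5 kcal/mol reaction energy in free energy (low modes after Grimme, 1 M) between the minima at the two ends of the path at ωB97M-V/def2-TZVP//B3LYP-D3(BJ)/ma-def2-SVP (with p functions on hydrogen) in a conductor-like polarizable continuum model of water.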